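What changes in this step, bond by bond, and how far does its barrier move between two kinds of calculation?

Start with the step as drawn: `COC(=O)[N-:4][N+:9](C)=[CH2:3].C[Se][CH:5]=[CH2:6]>>COC(=O)[N:4]1[N:9](C)[CH2:3][C@@H:5]([Se]C)[CH2:6]1`. The step drawn here, read from left to right, is a 1,3-dipolar cycloaddition of an azomethine imine to an alkene.

Look at the left-hand molecule. N4 carries the formal negative charge and, besides its bond to N9, a methoxycarbonyl group. N9 carries the formal positive charge and a methyl group, and it is double-bonded to C3, a methylene end with two hydrogens. The atoms C3, N9 and N4 make a chain of three, with C3 and N4 at its two ends.

The right-hand molecule is the alkene. C5 bears a methylselanyl group and one hydrogen, C6 is a methylene end with two hydrogens, and a double bond joins the two carbons. Neither molecule holds a ring.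

Two bonds form between these partners. C3 bonds to the carbon that bears the selenium group, and C3-C5 is the new bond at that end of the chain. N4 bonds to the terminal carbon of the alkene, and N4-C6 is the new bond at the other end. C3-N9 drops to a single bond, and C5-C6 drops to a single bond. The transition state of this step has the exo shape.

The product holds a new five-membered ring made of N4, N9, C3, C5 and C6, and both formal charges are gone. N4 bears the methoxycarbonyl group and N9 the methyl group, both as neutral ring nitrogens. C3 and C6 are ring methylenes, and C5 is a stereocentre bearing the methylselanyl group and one hydrogen.

Counted from the separated molecules: electronic energies, gas phase, geometries from B3LYP-D3(BJ)/def2-SVP throughout. 9.1 kcal/mol at M06-2X/def2-TZVP, 7.9 kcal/mol at ωB97M-V/def2-TZVP: this step's barrier moves by -1.2 kcal/mol between the two. Among the 95 steps of its class computed alike the median move is -0.2 kcal/mol; between -0.7 kcal/mol and +0.1 kcal/mol lie eight of ten: this step lies under the lower end of that span. The class's median move, -0.2 kcal/mol, is small: what counts on a next step of this class computed alike is the allowance: the barrier at M06-2X/def2-TZVP with the median added came within 0.5 kcal/mol of the barrier at ωB97M-V/def2-TZVP in eight of ten or more of these steps. This step's own sum, 8.9 kcal/mol, misses its barrier at ωB97M-V/def2-TZVP by 1.0 kcal/mol: more than the allowance; without the median added the miss is 1.2 kcal/mol; this step is itself among the 95 steps counted.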